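The first thought on seeing these two structures goes to the silicon atom: `Fc1ccc([C:8](=[O:2])[CH2:4][SiH3:3])cc1>>Fc1ccc([C:8]([O:2][SiH3:3])=[CH2:4])cc1`. As drawn, from left to right, this step is a 1,3-shift of a silyl group from carbon to oxygen.

On the left, Si3 is bonded to the methylene carbon C4, which stands next to the carbonyl carbon C8. On the right, Si3 is bonded to O2, and C4 has become a methylene end on a carbon-carbon double bond. Silicon carries three hydrogens on both sides, and a fluorophenyl group stands on C8 throughout. The drawing demands two changes at silicon: Si3-O2 forms and Si3-C4 breaks. Within the framework, C8-O2 drops to a single bond and C4-C8 rises to a double bond.

The forecaster pictured a cyclic arrangement with a pentacoordinate silicon bridging C4 and O2. The forecaster thought that silicon would tolerate this arrangement well, since it should readily expand its coordination sphere. Silicon should sit roughly midway between the two heavy atoms, with both partial bonds substantially stretched. For that reason the forecaster expected a central transition state. The Si3-C4 distance should stand clearly above its value in the reactant, and the Si3-O2 distance should stand above its value in the product by a comparable fraction. The forecaster reasoned that negative charge would build on oxygen and on the carbon framework, with positive charge on silicon. The fluorophenyl group on C8 was expected to stabilise that polarization and to lower the barrier somewhat. The forecaster reasoned that the small silyl group would also keep the barrier in check.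

The calculation takes up these questions one at a time, and the shape of the path comes before any distance. The path has a single stage, and its saddle point carries a single imaginary frequency of 474i cm-1. On the carbon side, the calculation has an Si3-C4 distance of 1.90 Å at the reactant end of the path. The optimised saddle point has an Si3-C4 distance of 2.25 Å at the transition state, and the forecast of 2.30 Å for Si3-C4 turned out 0.05 Å too long, which counts as a hit. On the oxygen side, the same structure has an Si3-O2 distance of 1.92 Å, and the forecast of 1.98 Å for Si3-O2 turned out 0.06 Å too long, which counts as a hit. The new bond ends the path with an Si3-O2 distance of 1.68 Å at the product end of the path. The motion across the saddle point is shared between the two bonds at silicon: Si3-O2 makes up 31% of the stretching of the two forming and breaking bonds in the imaginary mode, and Si3-C4 makes up 69% of the stretching of the two forming and breaking bonds in the imaginary mode.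

How far have the bonds travelled at that point? A convention comes in here: the charges are IAO charges and the bond orders are of Wiberg's kind, in the IAO basis, at B3LYP-D3(BJ)/def2-SVP. At silicon, the saddle point has a bond order of 0.46 for Si3-O2 at the transition state and a bond order of 0.42 for Si3-C4. Inside the framework, the calculation has a bond order of 1.33 for C4-C8 and a bond order of 1.33 for C8-O2. Measured against the two ends of the path, Si3-O2 has made 57% of its change in bond order, and Si3-C4 has made 54% of its change in bond order. On average the two forming and breaking bonds stand at 55% of their change in bond order. On the look of the saddle point, the blind forecast that the transition state would be central holds: the transition state is central.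

Energies remain to be taken up. What follows is electronic energy at ωB97X-D/def2-TZVP on geometries from B3LYP-D3(BJ)/def2-SVP in the gas phase, with each barrier counted from the reactant at its lowest located minimum, wherever nothing else is named. The whole step carries a reaction energy that comes to -4.9 kcal/mol between the reactant and the product, each at its lowest located minimum, in electronic energy at ωB97X-D/def2-TZVP//B3LYP-D3(BJ)/def2-SVP in the gas phase. The climb to the saddle point comes out as a barrier of 28.6 kcal/mol above the reactant at its lowest located minimum, in electronic energy at ωB97X-D/def2-TZVP//B3LYP-D3(BJ)/def2-SVP in the gas phase. The blind forecast of 32.0 kcal/mol for the barrier in electronic energy above the reactant at its lowest located minimum at ωB97X-D/def2-TZVP//B3LYP-D3(BJ)/def2-SVP in the gas phase turned out 3.4 kcal/mol too high.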